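Right, take a good look at the drawing of `CCS[C@H]1C[C@@:2]2(C)[N:1]=[CH:9][C@@H:5]1[N:8]=[N:7]2`. Start with the two bridgehead carbons. C2 carries a methyl group, a ring methylene, N1 and N7. C5 carries a hydrogen, C9, N8 and the ring carbon that bears the ethylthio group. Between these two carbons runs the azo bridge, with N7 on C2 and N8 on C5, and N1 is joined to C9 by a double bond.

So what has to happen? Two bonds break, C2-N7 and N8-C5, and N7-N8 becomes the triple bond of dinitrogen. In the ring that remains, C2-N1 rises to a double bond, C5-C9 rises to a double bond and C9-N1 drops to a single bond. What stays behind is a six-membered ring, `CCS[C@@H]1C=CN=C(C)C1`.

What would you expect from these structures alone? The forecaster reasoned that loss of dinitrogen would give a strong driving force and that the ring would gain conjugation. The forecaster concluded that the step should be quite exothermic. The transition state should then come early, with the bonds only partly lengthened. The forecaster expected a single transition state and no discrete intermediate. The forecaster reasoned that the two carbons would differ. The nitrogen beside C2 should stabilise the fragment left at that carbon, while C5 should offer less of such help. C2-N7 should therefore stretch first, with N8-C5 lagging. The forecaster inferred a figure for the electronic barrier from that help at C2 and from the release of the ring.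

Now leave the expectations behind and walk along the path from the reactant end. You need two conventions for the numbers. Barriers are counted from the minimum at the reactant end of the path; unless something else is named they are given in electronic energy, in the gas phase, at B3LYP-D3(BJ)/def2-SVP. For the bonds, bond orders are Wiberg bond orders in the IAO basis and charges are IAO charges.

Where does the transition state lie? The transition state lies at 25% of the stretch of the path in which the bonds change. Now look at the azo bridge and its two carbons: 25% into the stretch of the path in which the bonds change, the electronic energy at B3LYP-D3(BJ)/def2-SVP in the gas phase stands at 5.8 kcal/mol above the minimum at the reactant end of the path; C2-N7 is 1.78 Å long (bond order 0.59), N8-C5 is 1.84 Å long (0.57).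

How high is the pass that you have just reached? The calculation gives a 5.8 kcal/mol barrier in electronic energy above the minimum at the reactant end of the path at B3LYP-D3(BJ)/def2-SVP in the gas phase. Beside it stands a 9.1 kcal/mol barrier in electronic energy above the minimum at the reactant end of the path at ωB97M-V/def2-TZVP//B3LYP-D3(BJ)/def2-SVP in the gas phase. The blind forecast of 28.0 kcal/mol for the barrier in electronic energy above the minimum at the reactant end of the path at B3LYP-D3(BJ)/def2-SVP in the gas phase came out 22.2 kcal/mol too high. As for the place of the saddle on the path, the blind forecast that the transition state would be early holds: judged by how far the bond changes have come, the transition state is early.

Do C2-N7 and N8-C5 change together or one after the other? Take each bond at its midpoint. C2-N7 is half changed at 34% of the stretch of the path in which the bonds change, and N8-C5 is half changed at 32% of that stretch. N8-C5 and C2-N7 are about equally far along at the transition state. The blind forecast that C2-N7 would change before N8-C5 along the path does not hold: along the path N8-C5 and C2-N7 change together.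

Next, go on towards the product end and look at the same two contacts once again: 96% into the stretch of the path in which the bonds change, the electronic energy at B3LYP-D3(BJ)/def2-SVP in the gas phase stands at 23.2 kcal/mol below the minimum at the reactant end of the path; C2-N7 is 2.46 Å long (bond order 0.05), N8-C5 is 2.51 Å long (0.05).

And what about the shape of the whole path, from one end to the other? The blind forecast that the path would run in one stage holds: the path runs in one stage.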